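Given `C[N+:8](C)([O-:9])[CH2:7][CH2:3]CCl>>C[N:8](C)[OH:9].ClC[CH:3]=[CH2:7]`, how do H3-O9, H3-C3 and C7-N8 change, and what separates the two sides of the step? As drawn, from left to right, this step is a Cope elimination.

The new bond on the product side is H3-O9, while H3-C3 and C7-N8 are gone. The left side is one molecule, the amine oxide `C[N+:8](C)([O-:9])[CH2:7][CH2:3]CCl`, in which N8 carries a formal positive charge and O9 a formal negative charge. H3 is one of the hydrogens on C3, and C3 is the carbon bonded to C7, which carries N8. C3 also bears the chloromethyl group. The right side is two molecules. One is the hydroxylamine `C[N:8](C)[OH:9]`, in which N8 and O9 are free of formal charge. The other is allyl chloride `[CH2:7]=[CH:3]CCl`, in which C3-C7 rises to a double bond. The two carbons that give up their bonds are neighbours, and the oxygen that receives H3 is the one attached to N8.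

Everything here is at B3LYP-D3(BJ)/def2-SVP in the gas phase, the geometries and harmonic frequencies too; a reaction energy here is the product side's energy less the reactant side's, taken between the separate, relaxed molecules of the two sides; the class is one in which one molecule becomes two; each species counts as an ideal gas at 1 atm, 298.15 K. The electronic reaction energy of this step, 9.4 kcal/mol, becomes -8.2 kcal/mol in free energy: the correction amounts to -17.6 kcal/mol. One molecule ends as two, so vibration has turned into free motion: the entropy term alone comes to -14.4 kcal/mol; beside the entropy term stands -3.2 kcal/mol of zero-point energy and thermal enthalpy. Class aside, over 8,144 computed steps in which one molecule becomes two, none larger than 24 non-hydrogen atoms, the corrections centre on a median of -15.1 kcal/mol, with four in five between -17.1 kcal/mol and -13.3 kcal/mol; for a step whose class is not counted, that gives: electronic reaction energy less 15.1 kcal/mol, margin 2.0 kcal/mol. That margin comes from the steps counted, most of which lose a small molecule, and does not hold for every class: many steps that split a molecule take off about 18 kcal/mol. Counting this class alone, 66 steps give a median correction of -17.1 kcal/mol, four in five between -18.4 kcal/mol and -16.2 kcal/mol; this step lies inside that range. On a further step of the class the estimate of the reaction energy in free energy is its electronic reaction energy less 17.1 kcal/mol, give or take 1.3 kcal/mol (how far that range reaches from its median); neither margin says how accurate a reaction energy is at this level: each measures the spread of the correction. For this step the coarser estimate is -5.7 kcal/mol, the computed value -8.2 kcal/mol: 2.5 kcal/mol away, outside the coarser rule's margin of 2.0 kcal/mol. The class's rule on this step: 9.4 kcal/mol less 17.1 kcal/mol gives -7.7 kcal/mol, 0.5 kcal/mol from the computed -8.2 kcal/mol, inside the class's margin of 1.3 kcal/mol; the nearer estimate is the class's.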